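The step `c1cn[n:7][cH:3]c1>>c1[cH+]c[c-:3][nH:7]n1` starts from a ring in which the reacting carbon C3 carries the hydrogen H3 and is bonded directly to the ring nitrogen N7, while N7 is also bonded to the second ring nitrogen. The steps classed with this one are steps that start from one molecule, taken from two public data sets and computed anew; they share one pattern of bonds with it: a hydrogen-nitrogen bond forms and a carbon-hydrogen bond breaks. In the steps of one class the same bonds change and the same ones share an atom; the members have at most 9 non-hydrogen atoms. The reactant, `c1c[cH:3][n:7]nc1`, is pyridazine, a neutral six-membered ring of four carbon atoms and two adjacent nitrogen atoms. Each ring carbon carries one hydrogen, and hydrogen is the only substituent on the ring. Besides N7, C3 has one further ring neighbour, a carbon bearing its own hydrogen. The nitrogen that takes up H3 carries no hydrogen in the reactant. One atom changes its partner here: C3-H3 breaks and N7-H3 forms, between two ring atoms that are direct neighbours. The product, `[c-:3]1c[cH+]cn[nH:7]1`, is drawn with two formal charges of opposite sign: N7 now bears the former H3, C3 is a bare ring carbon with a formal negative charge, and the ring carbon separated from C3 by one further carbon atom carries a formal positive charge. Geometries from B3LYP-D3(BJ)/def2-SVP; on them electronic energies in the gas phase, barriers from the minimum at the reactant end of the path. This step's barrier reads 84.4 kcal/mol at M06-2X/def2-TZVP and 84.1 kcal/mol at ωB97M-V/def2-TZVP, a move by -0.3 kcal/mol. In its class, 223 steps computed alike, the same change comes to -1.2 kcal/mol in the median and to between -2.5 kcal/mol and 0.0 kcal/mol in eight of ten: this step lies inside that span. A median move of -1.2 kcal/mol is less than the scatter around it: the allowance counts for more than the median; take the barrier at M06-2X/def2-TZVP of a next step computed alike and add the median of its class; the barrier at ωB97M-V/def2-TZVP should lie within 1.3 kcal/mol of that: it held in eight of ten or more of these steps. Left as it stands, this step's 84.4 kcal/mol at M06-2X/def2-TZVP lies 0.3 kcal/mol from its barrier at ωB97M-V/def2-TZVP; adding the median gives 83.2 kcal/mol and leaves 0.9 kcal/mol: within the allowance; on this step the median added makes the miss larger, not smaller. The 223 steps counted include this step.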